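Notes, structures as drawn: `[CH2:4]=[CH:5]COc1[c:3]c(cc2c1C(=O)c1c(OC2)c(ccc1OC)OC)C>>c12c(cc(C)[c:3]3c2OC[C@@H:5]3[CH2:4])COc2c(ccc(OC)c2C1=O)OC`. C3 carries no hydrogen, is drawn as a radical, and sits in its ring between the carbon with the methyl group and the carbon with the allyloxy oxygen. C5 is the inner alkene carbon, bonded to the methylene on the ether oxygen, and C4 is the terminal alkene carbon. C5-C3 forms and C4-C5 turns into a single bond. In the product C4 is drawn as the radical carbon.

The step is a closure of a five-membered ring by an aryl radical on an allyl group.

The forecaster reasoned that trading a reactive aryl radical for a less reactive alkyl radical should make the step strongly exothermic. The forecaster expected an early transition state. The forecaster judged the intrinsic electronic barrier of this addition to be small. It reasoned that the allyl chain must give up rotational freedom, and that this should add an entropic penalty in free energy. The forming bond should stay long at an early transition state. The forecaster thought the five-membered tether would compress it somewhat.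

Now the saddle point. In the calculation the forming bond has C5-C3 measuring 2.33 Å in the transition state and C5-C3 at 1.52 Å at the end of the path. The blind forecast of 2.30 Å for C5-C3 at the saddle point is 0.03 Å shorter than the calculated value. The alkene bond shows C4-C5 measuring 1.32 Å at the path's start, C4-C5 at 1.34 Å in the transition state and C4-C5 at 1.48 Å at the product end.

How high is the climb? The measure is gas-phase free energy (1 atm, 298 K, low modes treated after Grimme), from the minimum on the reactant side. Energies and structures stem from a neural network potential, OrbMol v2. The reactant faces a 2.6 kcal/mol barrier. The blind forecast of 6.0 kcal/mol for the barrier lies 3.4 kcal/mol over the calculated value. This step carries a -33.2 kcal/mol reaction energy, from the first minimum to the last. A single initial conformer underlies the barrier. The potential approximates ωB97M-V in def2-TZVPD.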